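`[CH:4]#[N+:7][O-:3].CC(=O)/[CH:2]=[CH:1]/C(F)(F)F`

I start with the bonds. C4-C2 forms. O3-C1 forms. That joins the two molecules at both ends, so a ring closes. The partners are `[CH:4]#[N+:7][O-:3]` and `CC(=O)/[CH:2]=[CH:1]/C(F)(F)F`. C4 carries a hydrogen and is tied to N7, and N7 is tied to O3. C2 bears the acetyl group. C1 bears the trifluoromethyl group. The product is `CC(=O)[C@@H:2]1[CH:4]=[N:7][O:3][C@H:1]1C(F)(F)F`.

Next I go through the bonds that stay but change. C4-N7 is drawn triple in the reactant and drops to a double bond. C2-C1 is drawn double and drops to a single bond. I commit to that list and move on.

At the saddle point the reacting atoms C4, N7, O3, C1 and C2 form a ring of five atoms, and the acetyl carbonyl group is s-trans to the reacting C2-C1 double bond. The geometries of the saddle point and of the minima on both sides were optimised at B3LYP-D3(BJ)/def2-SVP. Every other level is a single point on those geometries.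

Now the questions. How high is the barrier at the level of the geometries? What does each of the other levels give for it? Which way, and by how much, does each differ from the first?

I fix the convention once: what follows is electronic energy at B3LYP-D3(BJ)/def2-SVP in the gas phase wherever nothing else is named, with each barrier counted from the separated molecules. For the climb to the saddle point I write down a barrier of 7.8 kcal/mol in electronic energy above the separated molecules at B3LYP-D3(BJ)/def2-SVP in the gas phase. I take the other levels one name at a time. Next in line stands a barrier of 12.7 kcal/mol in electronic energy above the separated molecules at B3LYP/6-31G(d)//B3LYP-D3(BJ)/def2-SVP in the gas phase. Then comes a barrier of 11.4 kcal/mol in electronic energy above the separated molecules at M06-2X/6-311+G(d,p)//B3LYP-D3(BJ)/def2-SVP in the gas phase. The fourth entry is a barrier of 7.5 kcal/mol in electronic energy above the separated molecules at PBE0-D3(BJ)/def2-SVP//B3LYP-D3(BJ)/def2-SVP in the gas phase.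

Now the reaction energies, in the same order. The computed values begin with a -41.6 kcal/mol reaction energy in electronic energy between the separate, relaxed molecules of the two sides at B3LYP-D3(BJ)/def2-SVP in the gas phase. After it I note a -40.3 kcal/mol reaction energy in electronic energy between the separate, relaxed molecules of the two sides at B3LYP/6-31G(d)//B3LYP-D3(BJ)/def2-SVP in the gas phase. I then have a -47.7 kcal/mol reaction energy in electronic energy between the separate, relaxed molecules of the two sides at M06-2X/6-311+G(d,p)//B3LYP-D3(BJ)/def2-SVP in the gas phase. The list closes with a -48.7 kcal/mol reaction energy in electronic energy between the separate, relaxed molecules of the two sides at PBE0-D3(BJ)/def2-SVP//B3LYP-D3(BJ)/def2-SVP in the gas phase.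

Only now the shifts of the barrier. Set against B3LYP-D3(BJ)/def2-SVP, B3LYP/6-31G(d)//B3LYP-D3(BJ)/def2-SVP raises the barrier, counted from the separated molecules, by 4.9 kcal/mol, both in electronic energy in the gas phase. Set against B3LYP-D3(BJ)/def2-SVP, M06-2X/6-311+G(d,p)//B3LYP-D3(BJ)/def2-SVP raises the barrier, counted from the separated molecules, by 3.6 kcal/mol, both in electronic energy in the gas phase. Set against B3LYP-D3(BJ)/def2-SVP, PBE0-D3(BJ)/def2-SVP//B3LYP-D3(BJ)/def2-SVP moves the barrier, counted from the separated molecules, by 0.3 kcal/mol, which counts as about the same, both in electronic energy in the gas phase.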